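Look first at what sits around the reacting atoms in `n1([c:5]([O-:2])nc2c1CCCC2)-c1oc2ccc(F)cc2n1.c1c([CH2:1][Br:7])ccc(c1)F>>c1(cc2c(oc(n2)-n2[c:5](nc3c2CCCC3)[O:2][CH2:1]c2ccc(cc2)F)cc1)F.[Br-:7]`. In the substrate, O2 carries the negative charge and sits on C5, which lies between two ring nitrogens. One of those nitrogens bears a fluorinated benzoxazole ring. The ring holding those nitrogens has five atoms, and a saturated six-membered ring is fused to it. In the fluorobenzyl bromide, C1 is a methylene carbon that carries Br7 and is joined to a benzene ring with fluorine para to it. O2-C1 has to form and C1-Br7 has to break. The step is a substitution of halide by an aryloxide.

From these structures the forecaster reasoned that the charge on O2 was shared with the ring nitrogen through the system around C5. It reasoned that the benzoxazole group would pull further density away. That should make the oxygen a weaker nucleophile than a bare alkoxide. The benzylic carbon should help the transition state, and bromide should be a good leaving group. The forecaster reasoned that the gain of a strong carbon-oxygen bond should make the step clearly favourable. It expected a moderate stretch of C1-Br7 in the transition state and a forming O2-C1 bond well beyond its final length.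

What does the computed saddle point look like? For the carbon-bromine bond, the computation gives C1-Br7 measuring 1.99 Å at the reactant end. Next comes lengths of 2.00 Å for O2-C1 and 2.54 Å for C1-Br7 at the saddle point. Beside them stands an O2-C1 distance of 1.46 Å at the path's product end. Now the carbon-oxygen distance: the blind forecast of 2.02 Å for O2-C1 at the saddle turned out 0.02 Å too long. The forecast of 2.30 Å for C1-Br7 lay 0.24 Å too short.

Bond orders (Wiberg) and charges come from GFN2-xTB. In those terms the saddle point has a bond order of 0.31 for O2-C1 at the transition state and a bond order of 0.44 for C1-Br7. Which partner gives up electrons? The substrate has given up charge at the transition state, and the fluorobenzyl bromide has taken up charge at the saddle point.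

How high is the climb? A neural network potential named OrbMol v2 provided both energies and geometries. Counting starts at the partners' complex, in gas-phase free energy (Grimme's treatment of low modes, 1 atm and 298 K), except where stated. The calculation arrives at a 16.2 kcal/mol barrier. The blind forecast of 11.0 kcal/mol for the barrier lay 5.2 kcal/mol too low. The path was traced from one initial conformer. The potential imitates ωB97M-V/def2-TZVPD.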